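What did the forecaster have in hand? It had the two drawn structures, the list of bonds that change, the level of theory and the medium. It had no energy, no length and no bond order from any calculation.

What do the structures say by themselves? The reactant is `O=C/[CH:4]=[C:5](/[C:2](=O)O)[NH2:8]`, and the product is `O=C[CH:4]([C:2](=O)O)[C-:5]=[NH2+:8]`. In the reactant the carboxyl carbon C2 is bonded to C5, the carbon that also bears the amino nitrogen N8. C4 carries one hydrogen and the formyl group. In the product the carboxyl group sits on C4, and C5 is drawn with a negative formal charge next to a positively charged N8. The bond C2-C5 breaks. The bond C2-C4 forms. The reacting atoms C2, C4 and C5 form a ring of three atoms at the transition state.

How did the forecaster get from there to a barrier? The forecaster reasoned that the reactant gains stability from conjugation between the amino group, the double bond, the formyl group and the carboxyl group. It reasoned that the product gives all of this up and should therefore lie very high in energy. The forecaster thought that the way back from the product would need only a small push. The forward barrier was therefore expected to be the reaction energy with a small increment on top.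

Where did the forecaster place the transition state? The forecaster argued that so costly a step should have a late transition state. It pictured the migrating carbon bridging both neighbours, and it expected C2 to stand closer to C4 than to C5. The new bond should then be close to made, and the old bond should be considerably stretched.

What is the geometry of the saddle point? The optimised structure has a C2-C4 distance of 1.72 Å at the transition state, against a C2-C4 distance of 1.53 Å at the product end of the path. On this length, the blind forecast of 1.85 Å for C2-C4 at the transition state is 0.13 Å longer than the calculated value and counts as a hit. For the bond that is given up, the calculation finds a C2-C5 distance of 1.80 Å, against a C2-C5 distance of 1.51 Å at the reactant end of the path. The blind forecast of 2.05 Å for C2-C5 at the transition state is 0.25 Å longer than the calculated value. The motion across the saddle point has a single imaginary frequency of 566i cm-1.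

How far have the two bonds come? A word on the measure is needed here: bond orders are Wiberg bond orders in the IAO basis and charges are IAO charges, at B3LYP-D3(BJ)/def2-SVP. The saddle point shows C2-C4 with a bond order of 0.60 at the transition state and C2-C5 with a bond order of 0.51. In terms of progress, C2-C4 stands at 65% of its change in bond order, and C2-C5 stands at 49% of its change in bond order. Over both bonds, on average the two forming and breaking bonds stand at 57% of their change in bond order. As to the position of the saddle point on the path, the blind forecast that the transition state would be late does not hold: the transition state is central.

What do the two neighbouring bonds do? In the drawn structures C5-C4 drops to a single bond and C5-N8 rises to a double bond. The computed structure has C5-C4 with a bond order of 1.18 at the transition state and C5-N8 with a bond order of 1.53.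

How high is the climb? The convention comes before the figures: energies are given in electronic energy at ωB97M-V/def2-TZVP//B3LYP-D3(BJ)/def2-SVP in the gas phase, unless something else is named, and a barrier is counted from the minimum at the reactant end of the path. Between the two ends the calculation gives a reaction energy of 47.0 kcal/mol in electronic energy between the minima at the two ends of the path at ωB97M-V/def2-TZVP//B3LYP-D3(BJ)/def2-SVP in the gas phase. The saddle point itself stands for a barrier of 72.4 kcal/mol in electronic energy above the minimum at the reactant end of the path at ωB97M-V/def2-TZVP//B3LYP-D3(BJ)/def2-SVP in the gas phase. Set against that figure, the blind forecast of 58.0 kcal/mol for the barrier in electronic energy above the minimum at the reactant end of the path at ωB97M-V/def2-TZVP//B3LYP-D3(BJ)/def2-SVP in the gas phase lies 14.4 kcal/mol under the calculated value. At this level, the way back from the product needs more than the small push that the forecaster expected.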